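What does this ring give up, and what remains of it? Start with the groups on and next to the reacting atoms in `COC(=O)[C:8]1=[C:7](C)[CH2:3][S:4](=O)(=O)[CH2:5]1>>COC(=O)[C:8]([C:7](C)=[CH2:3])=[CH2:5].O=[S:4]=O`. As drawn, from left to right, this step is a cheletropic loss of sulfur dioxide from a 3-sulfolene to a diene. Take the left side now. It is one molecule, `COC(=O)[C:8]1=[C:7](C)[CH2:3][S:4](=O)(=O)[CH2:5]1`, a five-membered ring made of one sulfur and four carbons. S4 carries two oxygens, each doubly bonded, and its two ring neighbours are the methylene carbons C3 and C5. Next to C3 lies C7, which bears a methyl group. Next to C5 lies C8, which bears the methyl ester group. C7 and C8 are joined to each other by the ring's double bond. The right side holds two molecules. One is the open-chain diene `[CH2:3]=[C:7](C)[C:8](=[CH2:5])C(=O)OC`, whose two ends are the methylene carbons C3 and C5. The other is sulfur dioxide, `O=[S:4]=O`, built from S4 and its two oxygens. Now the bonds, one at a time. C3-S4 breaks, and C5-S4 breaks. C3-C7 rises to a double bond, and C8-C5 rises to a double bond. C7-C8 drops to a single bond. A reaction energy is the difference between the separate, relaxed molecules of the two sides; one set of geometries, optimised at B3LYP-D3(BJ)/def2-SVP, serves both levels; the comparison is of electronic energies in the gas phase. For this step the calculation gives a reaction energy of 12.8 kcal/mol at B3LYP-D3(BJ)/def2-SVP and of 21.9 kcal/mol at ωB97M-V/def2-TZVP; the shift is +9.1 kcal/mol. Among the 493 steps counted for this class, the median shift is +8.8 kcal/mol, with eight of ten between +7.6 kcal/mol and +10.1 kcal/mol; this step, one of those counted, lies inside that span. For a further step of this class, the estimate of the reaction energy at ωB97M-V/def2-TZVP is the value at B3LYP-D3(BJ)/def2-SVP plus 8.8 kcal/mol, give or take 1.3 kcal/mol, that span's farthest reach from its median; that margin is on the change of level alone. Applied to this step, the rule turns 12.8 kcal/mol into 21.6 kcal/mol (plus 8.8 kcal/mol), against 21.9 kcal/mol at ωB97M-V/def2-TZVP; the difference, 0.3 kcal/mol, is inside the margin.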